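The question is how high the barrier of the step `C[N:2]([CH3:8])[CH:5](C)[N:9](C)C>>C/[N:2]=[CH:5]/C.C[N:9](C)[CH3:8]` stands and what its transition state looks like.

All the forecaster could see were the drawn structures, the bonds that change, the level and the medium; it could see no number of the calculation. The structures themselves already say a good deal. In the reactant `C[N:2]([CH3:8])[CH:5](C)[N:9](C)C` the carbon C5 bears one hydrogen, one methyl group and two nitrogens, N2 and N9. N2 carries the methyl carbon C8 and one further methyl group, and N9 carries two methyl groups. The products are the imine `C/[N:2]=[CH:5]/C` and the amine `C[N:9](C)[CH3:8]`. C8 is bonded to N2 in the reactant and to N9 in the amine. Hence C8-N9 forms, C8-N2 breaks and C5-N9 breaks, while C5-N2 rises to a double bond. The reacting atoms N2, C8, N9 and C5 form a ring of four atoms at the transition state.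

The forecaster reasoned that this four-centre methyl shift would be costly. It reasoned that C8 would have to pass between two nitrogens held close by the short ring. It thought a methyl group could not easily take up the trigonal, inverting geometry that a smooth transfer would want inside so small a cycle. The lone pair on N2 should push electron density toward the forming double bond as N9 departs, and the lone pair on N9 should attack C8. The forecaster judged that this help would bring scant true stabilisation in a four-centre shift. It expected a barrier above those of typical polar steps and guessed one figure for it.

For the geometry the forecaster pictured C8 near the midpoint between the two nitrogens. It expected both partial bonds to C8 to have about equal length. The forecaster reasoned that C5-N9 would be weakened by the developing double bond at C5 and by the new methyl partner on N9. It expected C5-N9 to be stretched to the same extent as C8-N2. The forecaster thought a symmetric-looking methyl transfer would shape the transition state, and it expected a central transition state, midway along the path.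

The answer now turns to the calculation. Unless something else is named, an energy here is an electronic energy at M06-2X/def2-TZVP on geometries from B3LYP-D3(BJ)/def2-SVP in the gas phase, and a barrier is counted from the minimum at the reactant end of the path. For this methyl shift the calculation gives a barrier in electronic energy above the minimum at the reactant end of the path at M06-2X/def2-TZVP//B3LYP-D3(BJ)/def2-SVP in the gas phase that comes to 88.5 kcal/mol. The blind forecast of 58.0 kcal/mol for the barrier in electronic energy above the minimum at the reactant end of the path at M06-2X/def2-TZVP//B3LYP-D3(BJ)/def2-SVP in the gas phase lies 30.5 kcal/mol under the calculated value. The overall step comes with a reaction energy of 7.0 kcal/mol in electronic energy between the minima at the two ends of the path at M06-2X/def2-TZVP//B3LYP-D3(BJ)/def2-SVP in the gas phase.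

The geometry comes next, beginning with the bond that the migrating methyl group leaves. The optimised structures show a C8-N2 distance of 1.44 Å at the reactant end of the path and a C8-N2 distance of 2.19 Å at the transition state. The forecast of 2.05 Å for C8-N2 is 0.14 Å shorter than the calculated value and counts as a hit. The other breaking bond is C5-N9. Here the optimised structures have a C5-N9 distance of 1.47 Å at the reactant end of the path and a C5-N9 distance of 1.54 Å at the transition state. The forecast of 2.05 Å for C5-N9 is 0.51 Å longer than the calculated value. The forming bond is C8-N9. In the calculation this bond shows a C8-N9 distance of 1.98 Å and a C8-N9 distance of 1.45 Å at the product end of the path. C8-N9 at the transition state, 1.98 Å, is shorter than C8-N2, 2.19 Å.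

The next measure is the bond order. By bond order is meant the Wiberg bond order in the IAO basis, by charge the IAO charge, at B3LYP-D3(BJ)/def2-SVP. The methyl carbon has a C8-N9 bond order of 0.50 at the transition state and a C8-N2 bond order of 0.42. The two bonds at C5 come to a C5-N9 bond order of 0.85 and a C5-N2 bond order of 1.12. The bond order of C5-N9 at the transition state, 0.85, is larger than that of C8-N2, 0.42. The two nitrogens belong here as well: the calculation has N2 with a charge of -0.24 e at the reactant end of the path and N2 with a charge of -0.48 e at the transition state. For the departing nitrogen it has N9 with a charge of -0.26 e at the reactant end of the path and N9 with a charge of -0.09 e at the transition state.

How far has each bond come on its way to the product? C8-N9 has covered 48% of the way to its product bond order, and C8-N2 has covered 59% of the way to its product bond order. C5-N9 has covered 12% of the way to its product bond order. The three forming and breaking bonds have made 40% of their change in bond order on average, with a synchronicity of 0.65 at the transition state. The blind forecast that the transition state would be central does not hold: the transition state is early.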